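`FC(F)(F)[C:7]#[N+:1][O-:4].COC(=O)O[CH:2]=[C:6](C)C`

Start with the ring of five atoms in which the bonds change: C7, N1, O4, C6 and C2. Here is the reaction as drawn, with those labels on it: `FC(F)(F)[C:7]#[N+:1][O-:4].COC(=O)O[CH:2]=[C:6](C)C>>COC(=O)O[C@H:2]1[C:7](C(F)(F)F)=[N:1][O:4][C:6]1(C)C`. The step drawn here, read from left to right, is a 1,3-dipolar cycloaddition of a nitrile oxide to an alkene.

What do you see on the left? Three atoms in a row, C7, N1 and O4, with a trifluoromethyl group on C7, a formal plus charge on N1 and a formal minus charge on O4. And the other partner? Its two reacting atoms are C2 and C6, joined by a double bond. C2 carries one hydrogen and the oxygen of the carbonate group, and C6 carries two methyl groups.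

Now read the right-hand side. Which bonds are new? There are two of them. C7-C2 forms, linking the carbon with the trifluoromethyl group to the carbon with the carbonate oxygen. O4-C6 forms, linking the oxygen to the carbon with the two methyl groups. That closes the ring, and C2-C6 drops to a single bond. C7-N1, drawn triple on the left, is drawn double on the right. The formal charges are gone from the drawing, and C2 is drawn as a stereocentre that keeps its carbonate group.

The drawing ends there. The height and the place of the transition state come from the path, so let us walk along it from the reactant end. You need two conventions for the walk. What follows is electronic energy at B3LYP-D3(BJ)/def2-SVP in the gas phase, with each barrier counted from the complex of the two partners, wherever nothing else is named. Further, the bond orders are of Wiberg's kind, in the IAO basis.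

Keep your eye on the pairs C7 and C2, O4 and C6. Once 2% of the stretch of the path in which the bonds change lies behind, the electronic energy at B3LYP-D3(BJ)/def2-SVP in the gas phase has come to 10.0 kcal/mol above the complex of the two partners; C7-C2 measures 2.51 Å (bond order 0.06), O4-C6 measures 2.67 Å (0.04).

Where does the transition state lie? 27% of the stretch of the path in which the bonds change lies before the transition state.

How high is it? The climb comes out as a 14.9 kcal/mol barrier above the complex of the two partners, in electronic energy at B3LYP-D3(BJ)/def2-SVP in the gas phase. Beside it stands an 18.0 kcal/mol barrier above the complex of the two partners, in electronic energy at ωB97M-V/def2-TZVP//B3LYP-D3(BJ)/def2-SVP in the gas phase.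

Early or late, then? Early or late is judged here by the bond orders: on average the two forming bonds have come 25% of their way at the transition state (early under 40%, late over 60%), which makes it early; the place on the way, in per cent of the stretch, is a second measure. Along the path the bonds change in one stage.

Now look once more at C7-C2 and O4-C6. Once 97% of the stretch of the path in which the bonds change lies behind, the electronic energy at B3LYP-D3(BJ)/def2-SVP in the gas phase has come to 32.2 kcal/mol below the complex of the two partners; C7-C2 measures 1.56 Å (bond order 0.96), O4-C6 measures 1.66 Å (0.78). The point at 97% of that stretch is not the path's end: its energy stands 9.4 kcal/mol above the minimum at the product end of the path. The calculation gives a reaction energy of -41.6 kcal/mol between the minima at the two ends of the path, in electronic energy at B3LYP-D3(BJ)/def2-SVP in the gas phase. With the geometries unchanged, a better level, ωB97M-V/def2-TZVP, gives this step a reaction energy of -51.8 kcal/mol.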